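`COC(OC)[C:9]1=[CH:2][CH:5]=[CH:4][S:6][C:1]1(C)C>>COC(OC)[C:9](/[CH:2]=[CH:5]\[CH:4]=[S:6])=[C:1](C)C`

`C[C:1]1(C)[CH:9]=[CH:2][CH:5]=[CH:4][S:6]1>>C[C:1](C)=[CH:9]/[CH:2]=[CH:5]\[CH:4]=[S:6]`

Taken from left to right as drawn, the one reaction is a six-electron ring opening of a 2H-thiopyran, in which the bond from sulfur to the saturated ring carbon breaks, to an open-chain thiocarbonyl compound with a cis middle double bond and so is the other.

Single change between the two: the group on C9, a dimethoxymethyl group in the dimethoxymethyl member and a hydrogen in the hydrogen member. On the left-hand side, each member is a six-membered ring. Its atoms, in ring order, are S6, C1, C9, C2, C5 and C4, and C1 carries two methyl groups. On the right-hand side, each member is an open chain running C1, C9, C2, C5, C4, S6, with sulfur at the end. S6-C1 breaks in both members, and that opens the ring. C1-C9, C2-C5 and S6-C4 each rise to a double bond. C9-C2 and C5-C4 each drop to a single bond. The varied group stands on C9 on both sides, so it sits directly on an atom whose bonds change: C9 is one end of C1-C9 and of C9-C2. C9 is also next to C1, one end of the broken bond. In the dimethoxymethyl member, the two methoxy groups stand on the carbon bonded to C9.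

Lower means further towards the negative; at 1.0 kcal/mol or less apart, two reaction energies are too close to call; reactants and products keep the structures optimised at B3LYP-D3(BJ)/def2-SVP, at whichever level their energy is computed; for both members the reaction energy is taken between the reactant and the product, each at its lowest located minimum, right-hand side less left-hand side; neither the kind of energy nor the medium changes: each number is an electronic reaction energy in the gas phase.

At B3LYP-D3(BJ)/def2-SVP the dimethoxymethyl member shows a reaction energy of 19.2 kcal/mol, the hydrogen member one of 10.9 kcal/mol; the difference comes to 8.3 kcal/mol, and the lower value belongs to the hydrogen member.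

For the reaction energy at B3LYP-D3(BJ)/def2-TZVP the calculation returns 17.5 kcal/mol for the dimethoxymethyl member and 10.0 kcal/mol for the hydrogen member; the two differ by 7.5 kcal/mol, with the hydrogen member the lower.

On paper, the hydrogen member's reaction forwards and the dimethoxymethyl member's backwards add up to an exchange, whose energy is the hydrogen member's reaction energy less the dimethoxymethyl member's.

The shifts from B3LYP-D3(BJ)/def2-SVP to B3LYP-D3(BJ)/def2-TZVP are -1.7 kcal/mol (the dimethoxymethyl member) and -0.9 kcal/mol (the hydrogen member); with its sign, the difference is -8.3 kcal/mol before and -7.5 kcal/mol after the change, 0.8 kcal/mol apart.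

In this class, where 263 pairs of 242 reactions are counted, this change of level shifts a reaction energy by 0.6 kcal/mol and the difference within a pair by 0.4 kcal/mol, median sizes; in eight pairs out of ten the difference changes by at most 0.7 kcal/mol; a lower member is named at B3LYP-D3(BJ)/def2-SVP in 222 pairs; at B3LYP-D3(BJ)/def2-TZVP that member stays lower in 216, gives way in none, and the call is too close in 6; that count includes this pair.

Given a further pair from this class, estimate the difference at B3LYP-D3(BJ)/def2-TZVP by the one at B3LYP-D3(BJ)/def2-SVP; eight times out of ten the two lie within 0.7 kcal/mol; in 216 of the 222 ranked pairs the lower member stays the same; single reaction energies are shifted more, but less than twice as much: 0.6 kcal/mol against 0.4 kcal/mol in the median; whether either level is right in itself, these counts do not say.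

Carried over unchanged, this pair's difference would be off by 0.8 kcal/mol, outside the 0.7 kcal/mol allowed; the hydrogen member stays the lower member, at B3LYP-D3(BJ)/def2-SVP and at B3LYP-D3(BJ)/def2-TZVP.

How often such an estimate holds was counted on some computed cases of the class; for further cases it may hold less often.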